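A: Here is the step as drawn: `[c:3]1(c([nH]c2c(cc(cc2)[N+](=O)[O-])c1=O)CCCCCCC)[O-:9].[CH3:4][Br:8]>>C(CCCC)CCc1[c:3]([O:9][CH3:4])c(=O)c2c([nH]1)ccc([N+]([O-])=O)c2.[Br-:8]`. O9 carries the formal negative charge and sits on C3. C3 has two ring neighbours: a carbonyl carbon on one side, and on the other a carbon that bears the heptyl chain and is bonded to the ring nitrogen.

B: What else is in that molecule?

A: The ring is six-membered, its nitrogen bears a hydrogen, and it is fused to a benzene ring that carries the nitro group.

B: And the other partner?

A: C4 is a methyl carbon. It bears three hydrogens and Br8, and nothing else.

B: Which bonds have to change?

A: O9-C4 forms and C4-Br8 breaks. The formal negative charge sits on O9 on the left and on the bromide on the right.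

A: In kind, the step is an SN2 attack on an alkyl halide by an aryloxide.

B: At the saddle point, how far is C4 from each of its two partners? And how do those distances compare with the bonds on the two sides?

A: The transition state has an O9-C4 separation of 2.00 Å and C4-Br8 at 2.39 Å at the saddle point. For comparison, the calculation yields C4-Br8 measuring 1.97 Å at the path's reactant end and O9-C4 at 1.42 Å at the product end of the path.

B: Those are distances. What about the bonding itself?

A: Note that GFN2-xTB yielded both the charges and the Wiberg bond orders. The optimised saddle point shows a bond order of 0.32 for O9-C4 in the transition state and a bond order of 0.57 for C4-Br8.

B: O9 is bonded to C3 as well. What does that bond look like there?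

A: The calculation shows a bond order of 1.31 for C3-O9.

B: Which partner gives electrons to the other?

A: The substrate has given up charge at the saddle point, and the bromomethane has taken up charge at the saddle point.

B: How high does the barrier lie?

A: Energies and structures stem from OrbMol v2, which is a neural network potential. The measure is gas-phase free energy (Grimme's treatment of low modes, 1 atm and 298 K), from the separated molecules, except where stated. The step carries a 14.7 kcal/mol barrier. A single initial conformer stands behind the barrier.

B: And how do the two sides compare?

A: The step comes out with a reaction energy of -6.6 kcal/mol, between the isolated, relaxed molecules of both sides. The potential was fitted to ωB97M-V with def2-TZVPD.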